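Student: How does the amide nitrogen in `C/C(N)=C(/C)C(N)=O` get from the carbonyl carbon over to the other end of the double bond, and what does the trip cost?

Start with what the drawing shows. In the labelled form, `C/[C:6]([C:8](=[O:5])[NH2:9])=[C:1](/C)N`, C6 and C1 are joined by a double bond. C6 carries a methyl group and the amide carbon C8. C8 bears the oxygen O5 and the amino nitrogen N9. C1 carries a methyl group and an amino group of its own. In the product, `C[C:6](=[C:8]=[O:5])[C:1](C)(N)[NH2:9]`, N9 sits on C1, which now holds two amino groups and a methyl group. C1-N9 forms. C8-N9 breaks. C6-C1 drops to a single bond, and C8-C6 rises to a double bond. The reacting atoms C1, C6, C8 and N9 close a ring of four atoms at the transition state.

What would one guess from the structures alone? The forecaster reasoned that the amino group on C1 feeds electron density through the double bond into the carbonyl group, and it reasoned that the product gives up this conjugation. It therefore expected a step that costs energy, with a transition state that should be late. The forecaster pictured C1 as the electrophilic end, so that the lone pair of N9 could start bonding there while N9 still holds on to C8. It expected C1-N9 to change earlier than C8-N9, and it expected the gap to be wide enough for a path in two stages through one transition state. For the height, the forecaster thought of the four-membered geometry, the stiffened amide bond and a poorly nucleophilic nitrogen.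

Now walk along the path. Two conventions are needed: unless something else is named, an energy here is an electronic energy at B3LYP-D3(BJ)/def2-SVP in the gas phase, and a barrier is counted from the minimum at the reactant end of the path; and the charges are IAO charges and the bond orders are of Wiberg's kind, in the IAO basis.

Look at the two bonds to N9 at a point on the reactant side of the top: 26% into the stretch of the path in which the bonds change, the electronic energy at B3LYP-D3(BJ)/def2-SVP in the gas phase stands at 37.8 kcal/mol above the minimum at the reactant end of the path; C1-N9 is 2.35 Å long (bond order 0.12), C8-N9 is 1.47 Å long (0.95).

Where does the top lie? The calculation finds that the transition state comes at 50% of the stretch of the path in which the bonds change. Its height comes out as a barrier of 45.2 kcal/mol in electronic energy above the minimum at the reactant end of the path at B3LYP-D3(BJ)/def2-SVP in the gas phase. A second level on the same geometry gives a barrier of 45.7 kcal/mol in electronic energy above the minimum at the reactant end of the path at ωB97M-V/def2-TZVP//B3LYP-D3(BJ)/def2-SVP in the gas phase. On the height, the blind forecast of 54.0 kcal/mol for the barrier in electronic energy above the minimum at the reactant end of the path at B3LYP-D3(BJ)/def2-SVP in the gas phase came out 8.8 kcal/mol too high. On the position of the top, the blind forecast that the transition state would be late does not hold: judged by how far the bond changes have come, the transition state is early.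

Beyond the top, keep your eye on the same two bonds and on the energy: 75% into the stretch of the path in which the bonds change, the electronic energy at B3LYP-D3(BJ)/def2-SVP in the gas phase stands at 38.2 kcal/mol above the minimum at the reactant end of the path; C1-N9 is 1.55 Å long (bond order 0.86), C8-N9 is 1.84 Å long (0.45).

Do the two bonds change one after the other? The calculation finds that C1-N9 is half changed at 52% of the stretch of the path in which the bonds change, and C8-N9 is half changed at 67% of that stretch. On the sequence, the blind forecast that C1-N9 would change before C8-N9 along the path has the numbers leaning in its favour: they put C1-N9 ahead, though not by enough on every measure for a firm call. On the shape of the profile, the forecast that the path would run in two stages does not hold: the path has a single stage.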